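`COC(=O)O[C:3]1=[C:4](Cl)[C:5](=[O:7])[C:1](=[O:10])[O:2]1>>COC(=O)O[C:3]([C:4](Cl)=[C:5]=[O:7])=[O:2].[C-:1]#[O+:10]`

`CC(=O)c1ccc([C:3]2=[C:4](Cl)[C:5](=[O:7])[C:1](=[O:10])[O:2]2)cc1>>CC(=O)c1ccc([C:3]([C:4](Cl)=[C:5]=[O:7])=[O:2])cc1.[C-:1]#[O+:10]`

The two reactions drawn here belong to one class: read from left to right, each is a loss of carbon monoxide from a furan-2,3-dione to an alpha-oxoketene.

Single change between the two: the group on C3. The methoxycarbonyloxy member has a methoxycarbonyloxy group there, joined to C3 through an oxygen atom; that oxygen's other bond goes to a carbonyl carbon that also bears a methoxy group. The 4-acetylphenyl member has a benzene ring there, joined to C3 through one ring carbon, with an acetyl group on the ring carbon opposite. The rest of each reactant is identical: a five-membered ring of one oxygen and four carbons. Going round it: O2, C1, C5, C4, C3, back to O2. C1 carries O10 and C5 carries O7, both as carbonyl oxygens; C4 carries the chlorine; C4-C3 is the ring's double bond.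

Same bonds in both reactions: O2-C1 and C1-C5 break, which opens the ring and releases C1 with O10 as carbon monoxide. O2-C3 rises to a double bond, C4-C3 drops to a single bond, C5-C4 rises to a double bond, and C1-O10 rises to a triple bond. The group's position: C3 is in neither broken bond, but it is bonded directly to O2, and both of its ring bonds change order. The second product in each case is an open chain: C3 is now a carbonyl carbon, bearing O2 and the group and joined to C4, which keeps the chlorine and is the end of the ketene unit with C5 and O7.

Two barriers that lie 1.0 kcal/mol or less apart count as too close to call; both levels are asked on one set of geometries, optimised at B3LYP-D3(BJ)/def2-SVP; both members' barriers are counted from the reactant at its lowest located minimum; every barrier below is an electronic energy in the gas phase.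

The barriers at B3LYP-D3(BJ)/def2-SVP are 21.2 kcal/mol for the methoxycarbonyloxy member and 35.0 kcal/mol for the 4-acetylphenyl member: the methoxycarbonyloxy member has the lower one, by 13.8 kcal/mol.

At B3LYP-D3(BJ)/def2-TZVP, the methoxycarbonyloxy member has a barrier of 18.3 kcal/mol and the 4-acetylphenyl member one of 31.3 kcal/mol; the gap is 13.0 kcal/mol, and the lower barrier is the methoxycarbonyloxy member's.

The change from B3LYP-D3(BJ)/def2-SVP to B3LYP-D3(BJ)/def2-TZVP moves the methoxycarbonyloxy member's barrier by -2.9 kcal/mol and the 4-acetylphenyl member's by -3.7 kcal/mol; the gap, the 4-acetylphenyl member's barrier less the methoxycarbonyloxy member's, goes from +13.8 kcal/mol to +13.0 kcal/mol: a move of 0.8 kcal/mol.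

Among 345 counted pairs that 238 reactions of the class form, by size, the median move is 3.4 kcal/mol for a barrier and 0.2 kcal/mol for a gap, and eight gaps of ten move by 0.7 kcal/mol or less; the order that is called at B3LYP-D3(BJ)/def2-SVP, in 196 pairs, stands at B3LYP-D3(BJ)/def2-TZVP in 179, is turned round in none and is too close to call in 17; this pair is one of those counted.

If a further pair of this class is in question, the gap at B3LYP-D3(BJ)/def2-TZVP is estimated as the gap at B3LYP-D3(BJ)/def2-SVP, plus or minus 0.7 kcal/mol in eight cases of ten; against a gap's 0.2 kcal/mol, a barrier's own median move is 3.4 kcal/mol: twice as much or more; the 0.7 kcal/mol comes from the spread of the gaps' moves and holds nothing of the error of either level.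

For this pair the gap's move is 0.8 kcal/mol: beyond the 0.7 kcal/mol of eight in ten; the pair's order holds: the methoxycarbonyloxy member has the lower barrier at B3LYP-D3(BJ)/def2-SVP and at B3LYP-D3(BJ)/def2-TZVP.

How often such an estimate holds was counted on some computed cases of the class; for further cases it may hold less often.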